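Groups at the reacting atoms, as drawn in `NC(=O)[C:1]([O:5][C:7](=O)O)=[CH2:6]>>NC(=O)[C:1](=[O:5])[CH2:6][C:7](=O)O`: C1 carries the amide group through its carbonyl carbon, and its double bond runs to C6, a methylene end with two hydrogens. What changes in this step is this: a carbon-carbon bond forms, a carbon-oxygen bond breaks, a carbon-oxygen single bond becomes a double bond and a carbon-carbon double bond becomes a single bond; the class of this step holds steps that start from one molecule, taken from a public data set and computed anew, that share one pattern of such changes with it. For the class it counts which bonds change and which of them share an atom, nothing else in the molecule; no member has more than 10 non-hydrogen atoms. The reactant is an enol carbonate. O5 bridges C1 and C7, and C7 is the carbonate carbon, with three oxygens around it: O5, a carbonyl oxygen and a hydroxyl group. C1 bears no hydrogen. The amide nitrogen has two hydrogens. In the reactant C6 and C7 sit three bonds apart, along the chain C6, C1, O5, C7. In the step C7 shifts from O5 to C6, taking its carbonyl oxygen and hydroxyl group along: C6-C7 forms and C7-O5 breaks. C1-O5 rises to a double bond and C6-C1 drops to a single bond. At the saddle point the reacting atoms C1, O5, C7 and C6 form a ring of four atoms. New in the product is a ketone at C1, with O5 as its oxygen, standing between the amide group and C6; C6 is now a methylene bridge to C7, and C7 heads a carboxylic acid group. The geometries come from B3LYP-D3(BJ)/def2-SVP; the barriers, electronic energies in the gas phase, count from the minimum at the reactant end of the path. This step's barrier is 59.6 kcal/mol at M06-2X/def2-TZVP and 56.1 kcal/mol at ωB97M-V/def2-TZVP: it moves by -3.5 kcal/mol. Among the 82 steps of its class computed alike the median move is -3.0 kcal/mol; between -3.8 kcal/mol and -1.1 kcal/mol lie eight of ten: this step lies inside that span. What carries over to a next step computed alike is the barrier at M06-2X/def2-TZVP plus the class's median, with an allowance of 1.9 kcal/mol, as an estimate of the barrier at ωB97M-V/def2-TZVP: eight of ten or more of the counted steps lay inside. Left as it stands, this step's 59.6 kcal/mol at M06-2X/def2-TZVP lies 3.5 kcal/mol from its barrier at ωB97M-V/def2-TZVP; once the median is added the distance is 0.5 kcal/mol (the sum: 56.6 kcal/mol): within the allowance. This step is one of the 82 steps counted.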